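`C[C:6]#[N+:8][S-:2].C/[N:7]=[CH:1]/CC(F)F>>C[C:6]1=[N:8][S:2][C@@H:1](CC(F)F)[N:7]1C`

`C[C:6]#[N+:8][S-:2].C/[N:7]=[CH:1]/CC(F)(F)F>>C[C:6]1=[N:8][S:2][C@@H:1](CC(F)(F)F)[N:7]1C`

The pair shown is made of two reactions of a single class: each time, from left to right as drawn, a 1,3-dipolar cycloaddition of a nitrile sulfide to an imine.

The two structures differ at one place: the carbon at the end of the side chain bears two fluorines and a hydrogen in the difluoromethyl member, and three fluorines in the trifluoromethyl member. That carbon and its substituents are the one group changed, a difluoromethyl group in the one member and a trifluoromethyl group in the other. The left-hand side of each reaction holds two separate molecules. One is the same in both: a nitrile sulfide with a methyl group on C6, where C6 is triply bonded to N8 and N8 is bonded to S2; N8 carries the positive formal charge and S2 the negative one. The other is an imine with a methyl group on N7 and, on C1, a hydrogen and the side chain. The right-hand side holds one molecule with a five-membered ring. Two bonds are new there, C6-N7 and S2-C1, and no bond is broken. N7-C1 drops to a single bond, C6-N8 is double where it was triple, and both formal charges are gone. On each side a methylene carbon lies between C1 and the changed group, which therefore stands on no atom whose bonds change and next to none.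

The four reaction energies are electronic energies, computed for the gas phase; either member's reaction energy is a difference between the separate, relaxed molecules of the two sides: right-hand side less left-hand side; structures are not part of the comparison: reactants and products are those optimised at B3LYP-D3(BJ)/def2-SVP for both levels; two reaction energies within 1.0 kcal/mol of each other are too close to call; otherwise the more negative one is named as the lower.

The reaction energies at B3LYP-D3(BJ)/def2-SVP are -44.1 kcal/mol (the difluoromethyl member) and -41.2 kcal/mol (the trifluoromethyl member): a difference of 2.9 kcal/mol, and the difluoromethyl member lies lower.

The difluoromethyl member has a reaction energy of -38.1 kcal/mol at B3LYP-D3(BJ)/def2-TZVP, the trifluoromethyl member one of -36.2 kcal/mol: a difference of 1.9 kcal/mol, and the difluoromethyl member lies lower.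

The difference, the trifluoromethyl member's reaction energy less the difluoromethyl member's, is what a formal exchange would cost or give: the trifluoromethyl member's reaction forwards together with the difluoromethyl member's backwards.

The difluoromethyl member's reaction energy shifts by +6.0 kcal/mol between B3LYP-D3(BJ)/def2-SVP and B3LYP-D3(BJ)/def2-TZVP; the trifluoromethyl member's shifts by +5.0 kcal/mol: the difference goes from +2.9 kcal/mol to +1.9 kcal/mol, a change of 1.0 kcal/mol.

Within the class (71 counted pairs from 58 reactions), a pair's difference changes by a median of 0.9 kcal/mol, against 5.1 kcal/mol for a reaction energy alone, both as sizes; in eight pairs out of ten the change is 1.3 kcal/mol or less; ranking is possible at B3LYP-D3(BJ)/def2-SVP for 54 pairs: at B3LYP-D3(BJ)/def2-TZVP the ranking comes out the same in 49, opposite in 1, too close to call in 4; this pair was itself counted for the class.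

If a further pair from the class is to be judged, take the difference at B3LYP-D3(BJ)/def2-TZVP to be its value at B3LYP-D3(BJ)/def2-SVP: within 1.3 kcal/mol of that value eight times out of ten; of the 54 ranked pairs the ranking survives in 49; a difference changes by 0.9 kcal/mol in the median, a reaction energy on its own shifts by 5.1 kcal/mol: at least twice as much; the counts compare one setting with the other and give no verdict on either level.

Held against that rule, this pair's difference changes by 1.0 kcal/mol, within the rule's 1.3 kcal/mol; at B3LYP-D3(BJ)/def2-SVP as at B3LYP-D3(BJ)/def2-TZVP, the lower reaction energy belongs to the difluoromethyl member.

How often such an estimate holds was counted on some computed cases of the class; for further cases it may hold less often.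

With the geometries unchanged, a better level, ωB97M-V/def2-TZVP, gives reaction energies of -48.2 kcal/mol for the difluoromethyl member and -45.9 kcal/mol for the trifluoromethyl member.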